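`c1ccc([C:4]([O:9][CH2:8][CH:7]=[CH2:2])=[S:3])nc1`

How do S3-C2 and O9-C8 change in `c1ccc([C:4]([O:9][CH2:8][CH:7]=[CH2:2])=[S:3])nc1>>c1ccc([C:4](=[O:9])[S:3][CH2:2][CH:7]=[CH2:8])nc1`, and what does the calculation give for this step and for a further step of its class?

S3-C2 has to be made and O9-C8 has to be broken. The step drawn here, read from left to right, is a [3,3] rearrangement of an O-allylic thiono compound to the S-allylic thiolo compound, drawn as one step.

The reactant is built on a pyridine ring, and the ring carbon next to the ring nitrogen carries C4. C4 holds a double bond to S3 and a single bond to O9. O9 bears an allyl chain: C8 is a methylene carbon bound to O9, C7 carries one hydrogen, and C2 is a terminal methylene carbon, joined to C7 by a double bond.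

The product carries a carbonyl group at C4, with O9 as its oxygen, and a sulfur bridge from C4 through S3 to a new allyl chain. C4-O9 rises to a double bond and S3-C4 drops to a single bond. In the chain, C2 is now a methylene carbon bound to S3, and C7-C2 drops to a single bond. C8-C7 rises to a double bond, which leaves C8 as the terminal methylene carbon.

The geometries come from B3LYP-D3(BJ)/def2-SVP and stay the same at both levels; each reaction energy is taken between the reactant and the product, each at its lowest located minimum; all energies are electronic energies in the gas phase. For this step the calculation gives a reaction energy of -13.1 kcal/mol at M06-2X/def2-TZVP and of -14.8 kcal/mol at ωB97M-V/def2-TZVP, a shift of -1.7 kcal/mol. Over 344 counted steps of this class, the median shift is -1.4 kcal/mol, with eight of ten between -1.8 kcal/mol and -1.1 kcal/mol; this step, one of those counted, lies inside that span. For a further step of this class, the reaction energy at ωB97M-V/def2-TZVP is estimated as the one at M06-2X/def2-TZVP less 1.4 kcal/mol, allowing 0.4 kcal/mol, that span's farthest reach from its median; that margin is on the change of level alone. Applied to this step, the rule turns -13.1 kcal/mol into -14.5 kcal/mol (less 1.4 kcal/mol), where ωB97M-V/def2-TZVP gives -14.8 kcal/mol, 0.3 kcal/mol away, inside the margin.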